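`N#Cc1ccc(/[N:4]=[CH:5]/[CH:7]=[CH:3]\[CH3:8])cc1`

I start with the drawing. A methyl group, C8, sits on C3. C3 is double-bonded to C7, and C7 is bonded to C5. C5 is double-bonded to N4, and N4 carries an aryl ring with a cyano group. H8 is one of the methyl hydrogens.

Here is the step as drawn: `N#Cc1ccc(/[N:4]=[CH:5]/[CH:7]=[CH:3]\[CH3:8])cc1>>N#Cc1ccc([NH:4]/[CH:5]=[CH:7]\[CH:3]=[CH2:8])cc1`.

As drawn, from left to right, this step is a [1,5] sigmatropic shift of hydrogen from a methyl group, cis to the imine carbon and facing the lone pair of nitrogen, to the nitrogen of a 1-azadiene, giving a dienamine.

I commit to the bond changes. H8-C8 breaks and H8-N4 forms. C8-C3 and C7-C5 rise to double bonds. C3-C7 and C5-N4 drop to single bonds.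

How high is the climb? The forecaster reasoned that H8 must be partly bonded to two atoms while the chain reorganises. It expected the nitrogen to lower the barrier relative to an all-carbon chain, since a lone pair develops there as the double bond shifts away. It reasoned that the aryl ring with its cyano group should stabilise charge developing on nitrogen.

What about the balance of the step? The forecaster judged that trading an imine double bond and a methyl carbon-hydrogen bond for an alkene double bond and a nitrogen-hydrogen bond would cost energy. It expected the longer conjugation of the product to push the other way. It expected these effects to nearly cancel and to leave the reaction endothermic.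

Now I need numbers. Unless something else is named, an energy here is an electronic energy at ωB97M-V/def2-TZVP on geometries from B3LYP-D3(BJ)/def2-SVP in the gas phase and a barrier is counted from the reactant at its lowest located minimum.

I begin with the bare electronic energy. The calculation gives a barrier that comes to 30.6 kcal/mol in electronic energy above the reactant at its lowest located minimum at ωB97M-V/def2-TZVP//B3LYP-D3(BJ)/def2-SVP in the gas phase.

The blind forecast of 28.0 kcal/mol for the barrier in electronic energy above the reactant at its lowest located minimum at ωB97M-V/def2-TZVP//B3LYP-D3(BJ)/def2-SVP in the gas phase came out 2.6 kcal/mol too low.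

Next I bring in vibration. Zero-point energy is the vibrational energy that a molecule keeps even at absolute zero. With that term included, I write down a barrier that comes to 27.9 kcal/mol in electronic energy with zero-point energy above the reactant at its lowest located minimum at ωB97M-V/def2-TZVP//B3LYP-D3(BJ)/def2-SVP in the gas phase.

Enthalpy is the next kind of energy. Here I have a barrier that comes to 27.2 kcal/mol in enthalpy above the reactant at its lowest located minimum at ωB97M-V/def2-TZVP//B3LYP-D3(BJ)/def2-SVP in the gas phase.

Then comes free energy. I note a barrier that comes to 29.0 kcal/mol in free energy (harmonic, 1 atm) above the reactant at its lowest located minimum at ωB97M-V/def2-TZVP//B3LYP-D3(BJ)/def2-SVP in the gas phase.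

The low modes can be handled another way. That route yields a barrier that comes to 28.8 kcal/mol in free energy (low modes after Grimme, 1 atm) above the reactant at its lowest located minimum at ωB97M-V/def2-TZVP//B3LYP-D3(BJ)/def2-SVP in the gas phase.

The standard state is the last thing to change. I take a barrier that comes to 29.0 kcal/mol in free energy (harmonic, 1 M) above the reactant at its lowest located minimum at ωB97M-V/def2-TZVP//B3LYP-D3(BJ)/def2-SVP in the gas phase.

Beside it stands a barrier that comes to 28.8 kcal/mol in free energy (low modes after Grimme, 1 M) above the reactant at its lowest located minimum at ωB97M-V/def2-TZVP//B3LYP-D3(BJ)/def2-SVP in the gas phase.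

Where does the count begin? Up to now it began at the reactant's lowest minimum. The reactant end of the path is a starting point of its own. From there I get a barrier that comes to 28.9 kcal/mol in electronic energy above the minimum at the reactant end of the path at ωB97M-V/def2-TZVP//B3LYP-D3(BJ)/def2-SVP in the gas phase.

Now I turn to where the step leads.

The path ends with a 1.0 kcal/mol reaction energy in electronic energy between the minima at the two ends of the path at ωB97M-V/def2-TZVP//B3LYP-D3(BJ)/def2-SVP in the gas phase.

I also note a 2.0 kcal/mol reaction energy in electronic energy between the reactant and the product, each at its lowest located minimum at ωB97M-V/def2-TZVP//B3LYP-D3(BJ)/def2-SVP in the gas phase.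

The calculation also holds a -0.5 kcal/mol reaction energy in electronic energy between the minima at the two ends of the path at B3LYP-D3(BJ)/def2-SVP in the gas phase.

The blind forecast of 3.0 kcal/mol for the reaction energy in electronic energy between the reactant and the product, each at its lowest located minimum at ωB97M-V/def2-TZVP//B3LYP-D3(BJ)/def2-SVP in the gas phase came out 1.0 kcal/mol too high, which counts as a hit.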